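`Clc1ccc([CH2:1]/[CH:5]=[CH:3]\[CH:8]=[CH:7]/[CH:10]=[CH2:6])cc1>>Clc1ccc(/[CH:1]=[CH:5]/[CH:3]=[CH:8]\[CH:7]=[CH:10]/[CH3:6])cc1`

`C1CC([CH2:1]/[CH:5]=[CH:3]\[CH:8]=[CH:7]/[CH:10]=[CH2:6])C1>>C1CC(/[CH:1]=[CH:5]/[CH:3]=[CH:8]\[CH:7]=[CH:10]/[CH3:6])C1`

Each of the two reactions drawn here, read from left to right, is a [1,7]-sigmatropic hydrogen shift.

The single change between the two structures is the group on C1, which is the 4-chlorophenyl group in the 4-chlorophenyl member and the cyclobutyl group in the cyclobutyl member. The former is a benzene ring with a chlorine atom opposite its point of attachment; the latter is a saturated ring of four carbons, joined through one of them. Everything else is common to both molecules: an open chain of seven carbons, read in the order C1, C5, C3, C8, C7, C10, C6, with double bonds between C5 and C3, between C8 and C7 and between C10 and C6. C6 is a methylene end, and C1 is a saturated carbon bearing the group and two hydrogens, one of them H1. In each reaction the H1-C1 bond breaks and the H1-C6 bond forms. Each of C1-C5, C3-C8 and C7-C10 rises to a double bond, and each of C5-C3, C8-C7 and C10-C6 drops to a single bond. The varied group sits directly on C1, an atom that loses a bond, and its own bond to C1 is drawn alike on both sides. The products are open-chain trienes with the group on C1, now a doubly bonded carbon, and a methyl group at the C6 end.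

A gap is called only where it is larger than 1.0 kcal/mol; no structure is optimised anew in the solvent model: the geometries are the gas-phase ones; electronic energy and the level B3LYP-D3(BJ)/def2-SVP apply to every barrier here; a barrier means, for both members, the height above the reactant at its lowest located minimum.

The barriers in the gas phase are 18.2 kcal/mol for the 4-chlorophenyl member and 20.7 kcal/mol for the cyclobutyl member; the gap is 2.5 kcal/mol, and the lower barrier is the 4-chlorophenyl member's.

In a conductor-like polarizable continuum model of acetonitrile the calculation gives 18.8 kcal/mol for the 4-chlorophenyl member and 21.3 kcal/mol for the cyclobutyl member, a gap of 2.5 kcal/mol with the 4-chlorophenyl member as the lower.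

The barriers move by +0.6 kcal/mol for the 4-chlorophenyl member and by +0.6 kcal/mol for the cyclobutyl member between the gas phase and the conductor-like model of acetonitrile: taken as the cyclobutyl member's barrier less the 4-chlorophenyl member's, the gap is +2.5 kcal/mol before the change and after, the same to the tenth.

With 164 pairs of 66 reactions of this class counted, a single barrier moves by a median of 0.5 kcal/mol, the gap of a pair by a median of 0.1 kcal/mol, signs left aside; eight of ten gaps stay within 0.5 kcal/mol; among the 102 pairs with a called gap in the gas phase the order is the same in the conductor-like model of acetonitrile for 95, the other way round for none and too close to call for 7; the count takes in this pair too.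

Where a further pair of the class comes in, the gap in the gas phase stands for the gap in the conductor-like model of acetonitrile, give or take 0.5 kcal/mol in eight cases of ten; a single barrier is another matter: its median move, 0.5 kcal/mol, is at least twice the gap's, 0.1 kcal/mol; what is counted is what the change of medium does to a pair's gap, not the error of the continuum model.

With 0.0 kcal/mol, the move of this pair's gap lies within the allowance of 0.5 kcal/mol; the order of the two holds, with the 4-chlorophenyl member the lower in the gas phase as in the conductor-like model of acetonitrile.

How often such an estimate holds was counted on some computed cases of the class; for further cases it may hold less often.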